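Take the structures as drawn before asking anything else: `CCO[C:2]1=[CH:3][N:8](C)[C:5](=[O:7])[C:6]1=O>>CCO[C:2](/[CH:3]=[N:8]/C)=[C:6]=O.[C-:5]#[O+:7]`. The reactant is a five-membered ring. C2 carries the ethoxy group and is double-bonded to C3, which bears a hydrogen and is joined to N8. N8 bears a methyl group and is bonded to C5, the carbonyl carbon that holds O7. C5 is bonded to C6, another carbonyl carbon, and C6 is bonded to C2.

What has to change? N8-C5 breaks and C5-C6 breaks, so C5 leaves the ring with O7 as carbon monoxide. What remains is an open chain: C2-C3 drops to a single bond, N8-C3 rises to a double bond and C6-C2 rises to a double bond, which leaves C6 as a ketene carbon and N8 as an imine nitrogen. The step drawn here, read from left to right, is a loss of carbon monoxide from a pyrrole-2,3-dione to an imidoylketene.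

What should this cost? The forecaster reasoned that C5-C6 was already weak because each carbon carried a positive charge and the two carbonyls repelled one another. It reasoned that the lone pair on N8 would push electron density toward C6 as the imine formed. The forecaster mistakenly expected the ethoxy group on C2 to stabilise the developing ketene, whereas an alkoxy group generally destabilises a ketene. The forecaster thought the methyl group on N8 would make the imine a reasonable sink. The forecaster expected a barrier below that of a bare cyclic dione.

And what should the balance of the step be? The forecaster reasoned that two sigma bonds were traded for the triple bond of carbon monoxide and for a cumulated ketene with imine conjugation. It thought that ketenes were not very stable. It judged carbon monoxide a good leaving molecule that would not drive the step strongly. It concluded that the electronic energy change would be uphill.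

A careful reader needs the terms of the count before the count itself: energies are given in electronic energy at ωB97M-V/def2-TZVP//B3LYP-D3(BJ)/def2-SVP in the gas phase, unless something else is named, and a barrier is counted from the reactant at its lowest located minimum. How high is the climb? The calculation gives a 45.5 kcal/mol barrier in electronic energy above the reactant at its lowest located minimum at ωB97M-V/def2-TZVP//B3LYP-D3(BJ)/def2-SVP in the gas phase. The blind forecast of 34.0 kcal/mol for the barrier in electronic energy above the reactant at its lowest located minimum at ωB97M-V/def2-TZVP//B3LYP-D3(BJ)/def2-SVP in the gas phase came out 11.5 kcal/mol too low.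

Does the count depend on its starting point? The path has its own minimum on the reactant side, and from there the climb comes out as a 45.5 kcal/mol barrier in electronic energy above the minimum at the reactant end of the path at ωB97M-V/def2-TZVP//B3LYP-D3(BJ)/def2-SVP in the gas phase.

What happens to the number at other levels on the same structures? On the geometries optimised at B3LYP-D3(BJ)/def2-SVP, the saddle point's and those of the minima on both sides, the barrier in electronic energy above the reactant at its lowest located minimum in the gas phase comes to 48.2 kcal/mol at B3LYP-D3(BJ)/def2-SVP, 45.4 kcal/mol at M06-2X/6-311+G(d,p), 48.8 kcal/mol at ωB97X-D/6-311+G(d,p), 54.8 kcal/mol at ωB97X-D/def2-SVP and 45.5 kcal/mol at ωB97M-V/def2-TZVP. How far does each stand from the level of the geometries? In electronic energy in the gas phase, the change from B3LYP-D3(BJ)/def2-SVP to M06-2X/6-311+G(d,p)//B3LYP-D3(BJ)/def2-SVP lowers the barrier, counted from the reactant at its lowest located minimum, by 2.8 kcal/mol. Next, in electronic energy in the gas phase, the change from B3LYP-D3(BJ)/def2-SVP to ωB97X-D/6-311+G(d,p)//B3LYP-D3(BJ)/def2-SVP moves the barrier, counted from the reactant at its lowest located minimum, by 0.6 kcal/mol, which counts as about the same. Finally, in electronic energy in the gas phase, the change from B3LYP-D3(BJ)/def2-SVP to ωB97X-D/def2-SVP//B3LYP-D3(BJ)/def2-SVP raises the barrier, counted from the reactant at its lowest located minimum, by 6.6 kcal/mol.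

Where does the step lead? The step has a reaction energy in electronic energy between the minima at the two ends of the path at ωB97M-V/def2-TZVP//B3LYP-D3(BJ)/def2-SVP in the gas phase that comes to 32.5 kcal/mol. It also has a reaction energy in electronic energy between the minima at the two ends of the path at B3LYP-D3(BJ)/def2-SVP in the gas phase that comes to 41.6 kcal/mol. The separated products give a reaction energy in electronic energy between the separate, relaxed molecules of the two sides at ωB97M-V/def2-TZVP//B3LYP-D3(BJ)/def2-SVP in the gas phase that comes to 34.4 kcal/mol. The blind forecast of 8.0 kcal/mol for the reaction energy in electronic energy between the separate, relaxed molecules of the two sides at ωB97M-V/def2-TZVP//B3LYP-D3(BJ)/def2-SVP in the gas phase came out 26.4 kcal/mol too low.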